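`CC(C)(C)c1cccc(-[c:1]2[n:5][s:3][c:7](=O)[o:4]2)c1`

Start with what hangs on the ring, before anything happens to it. C1 carries an aryl group, a six-membered carbon ring that bears a tert-butyl group in the meta position. C7 carries a carbonyl oxygen outside the ring. N5, S3 and O4 bear no substituent at all. So what is the ring itself? Walk around it and you meet C1, N5, S3, C7 and O4, and then you are back at C1: five atoms, three of them heteroatoms, with nitrogen, sulfur and oxygen each appearing once. Notice the neighbours of C7: it is bonded to S3 and to O4.

Now put both sides of the step in front of you: `CC(C)(C)c1cccc(-[c:1]2[n:5][s:3][c:7](=O)[o:4]2)c1>>CC(C)(C)c1cccc([C:1]#[N+:5][S-:3])c1.O=[C:7]=[O:4]`. What leaves the ring? C7 departs with O4 and with its carbonyl oxygen, and those three atoms make up carbon dioxide, `O=[C:7]=[O:4]`. Which bonds have to go for that? C1-O4 breaks and S3-C7 breaks, and those are the two ring bonds that tie the departing piece to the rest. What stays behind? C1, N5 and S3 remain on the aryl group as an open chain, `CC(C)(C)c1cccc([C:1]#[N+:5][S-:3])c1`, a nitrile sulfide with a positive formal charge on N5 and a negative one on S3. C1-N5 is drawn there as a triple bond, and C7-O4 gains double-bond character in the carbon dioxide. Is any new bond needed between atoms that were apart? No: each bond in the two products joins atoms that are already neighbours in `CC(C)(C)c1cccc(-c2nsc(=O)o2)c1`. The tert-butyl group and the aryl group stand unchanged on both sides. This step turns one molecule into two.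

How high is the pass between these two sides?

No structure was relaxed in a solvent: each number there rests on single points at the gas-phase geometries and is set against the gas phase; energies are electronic, at B3LYP-D3(BJ)/def2-SVP, the barrier counted from the minimum at the reactant end of the path; 0.5 kcal/mol or less counts as about the same. The calculation finds a barrier of 33.3 kcal/mol in the gas phase for this ring opening. Acetonitrile lowers the barrier by 1.3 kcal/mol in the conductor-like model and lowers it by 1.6 kcal/mol in SMD. Toluene lowers the barrier by 0.6 kcal/mol in the conductor-like model and lowers it by 1.0 kcal/mol in SMD. Acetonitrile leaves the barrier 0.7 kcal/mol below where toluene leaves it, both in the conductor-like model. The charges are IAO charges. The labelled atoms are C1, N5, S3, C7 and O4, the ring atoms as drawn, and at them C1-O4 and S3-C7 break while C1-N5 and C7-O4 gain bond order. The labelled atoms bear 0.19 e less charge, whatever its sign, at the transition state than at the reactant end of the path. In every 100 steps computed alike whose labelled atoms bear over 0.10 e less charge, signs aside, at the transition state, acetonitrile in the conductor-like model lowers the barrier in 31, raises it in 34 and leaves it about the same in 35: this step belongs to the 31 with the lower barrier; in SMD acetonitrile lowers this step's barrier. On the same geometries the more reliable ωB97M-V/def2-TZVP gives this step a gas-phase barrier of 40.8 kcal/mol.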